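We start with what the forecaster could see: the structures, the bonds that change, the level and the medium. It could see no number from the calculation.

On the board we write the step as `C[S:1](C)=O.Clc1ccc([C:8](=[O:3])[O:6][OH:4])cc1>>C[S:1](C)(=O)=[O:4].Clc1ccc([C:8]([OH:3])=[O:6])cc1`. The step drawn here, read from left to right, is an oxidation of a sulfoxide to a sulfone by a peracid. Partner A is `C[S:1](C)=O`, which bears S1, and partner B is `[O:3]=[C:8]([O:6][OH:4])c1ccc(Cl)cc1`, which bears O3, O4, O6, H4 and C8. Let us read the drawing slowly. S1 carries two methyl groups and one oxygen. C8 carries O3 by a double bond and O6 by a single bond; O6 is joined to O4, and O4 carries H4. C8 also sits on a benzene ring with chlorine at the para position. On the drawing, S1-O4 forms and H4-O3 forms, while O4-H4 breaks and O4-O6 breaks. C8-O3 drops to a single bond and O6-C8 rises to a double bond.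

The forecaster reasoned that the lone pair on S1 would attack O4 and displace O6. It reasoned that H4 would slide across to O3 in the same event and would add little cost. The forecaster argued that a sulfur already oxidised once should hold its lone pair lower, and that this should push the barrier up. The chlorine was expected to make O6 a better leaving group and to bring the barrier down somewhat. The forecaster weighed these two effects against each other to reach a figure for the barrier. The forecaster pictured S1-O4 as a long contact that should be clearly bonding yet stretched beyond its final length. H4 should still sit mainly on O4 and reach toward O3. The forecaster reasoned that O4-O6 would need substantial stretching while the new bond would be only partly made, and it concluded that the transition state would sit in the central region of the path.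

Now we turn to the calculation, which locates the transition state with a single imaginary frequency of 336i cm-1. Take the sulfur contact: the product end has an S1-O4 distance of 1.49 Å at the product end of the path, and the saddle point has an S1-O4 distance of 2.11 Å at the transition state. The forecast of 1.98 Å for S1-O4 came out 0.13 Å too short, which counts as a hit. Now the proton's new partner: the product end has an H4-O3 distance of 1.00 Å at the product end of the path, and the saddle point has an H4-O3 distance of 1.66 Å at the transition state. The forecast of 1.45 Å for H4-O3 came out 0.21 Å too short. What of H4 itself? O4-H4 at the transition state, 1.01 Å, is shorter than H4-O3, 1.66 Å. The oxygen-oxygen link shows an O4-O6 distance of 1.43 Å at the reactant end of the path and then an O4-O6 distance of 1.79 Å at the transition state.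

How far has each bond travelled? For that question, the charges are IAO charges and the bond orders are of Wiberg's kind, in the IAO basis, at B3LYP-D3(BJ)/def2-SVP. The bond order of S1-O4 at the transition state, 0.34, is larger than that of H4-O3, 0.14. The bond order of O4-O6 at the transition state, 0.52, is smaller than that of O4-H4, 0.72. Around C8 we read a bond order of 1.27 for O6-C8 at the transition state and a bond order of 1.58 for C8-O3. S1-O4 has covered 31% of the way to its product bond order, and O4-O6 has covered 47% of the way to its product bond order. H4-O3 has covered 12% of the way to its product bond order, and O4-H4 has covered 6% of the way to its product bond order. On average the four forming and breaking bonds stand at 24% of their change in bond order. The blind forecast that the transition state would be central does not hold: the transition state is early.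

We can also follow the sequence along the path. Along the path the bonds change in one stage. Along the path S1-O4 lags behind O4-O6, and along the path H4-O3 lags behind S1-O4. Which motions carry the crossing? O4-O6 makes up 52% of the stretching of the four forming and breaking bonds in the imaginary mode, and S1-O4 makes up 46% of the stretching of the four forming and breaking bonds in the imaginary mode.

Next we follow the charge. Partner A has given up 0.42 e of charge at the transition state. S1 carries 1.07 e on S1 at the reactant end of the path and then 1.31 e on S1 at the transition state. The frontier orbitals belong on the board beside it: the gap from the HOMO of partner A to the LUMO of partner B at B3LYP-D3(BJ)/def2-SVP, 4.0 eV, is smaller than the gap from the HOMO of partner B to the LUMO of partner A at B3LYP-D3(BJ)/def2-SVP, 8.4 eV.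

Now the energies. The level is ωB97M-V/def2-TZVP//B3LYP-D3(BJ)/def2-SVP in the gas phase and the energies are given in electronic energy, unless something else is named; a barrier is counted from the complex of the two partners. The whole step comes with a -82.1 kcal/mol reaction energy in electronic energy between the minima at the two ends of the path at ωB97M-V/def2-TZVP//B3LYP-D3(BJ)/def2-SVP in the gas phase. We can split the saddle point into its two partners. The 1.7 kcal/mol of electronic energy to distort partner A, the 22.8 kcal/mol of electronic energy to distort partner B and the electronic interaction energy of -19.4 kcal/mol between them add up to the barrier of 5.1 kcal/mol in electronic energy above the separated molecules at B3LYP-D3(BJ)/def2-SVP in the gas phase. The last height on the board is a 20.5 kcal/mol barrier in electronic energy above the complex of the two partners at ωB97M-V/def2-TZVP//B3LYP-D3(BJ)/def2-SVP in the gas phase. The blind forecast of 17.0 kcal/mol for the barrier in electronic energy above the complex of the two partners at ωB97M-V/def2-TZVP//B3LYP-D3(BJ)/def2-SVP in the gas phase came out 3.5 kcal/mol too low.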